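Bonds made and broken, by atom label, in this step: `CC(C)C[C:7](/[CH:9]=[CH:6]\[CH:5]=[CH2:1])=[C:4]=O>>CC(C)C[C:7]1=[CH:9][CH:6]=[CH:5][CH2:1][C:4]1=O`. As drawn, from left to right, this step is a six-electron ring closure of a dienylketene to a cyclohexa-2,4-dienone. C4-C1 is the one new bond on the product side, and no bond breaks outright; the other changes are changes of bond order. The reactant is an open chain. C4 is the central ketene carbon, double-bonded to oxygen and to C7. C7 carries an isobutyl group and the dienyl chain, which runs through C9, C6 and C5 and ends at C1, a terminal methylene carbon. Across the C9-C6 double bond, C7 and C5 stand cis. The product is a ring of six carbons with a ketone at C4. C1 is now a ring methylene carbon, bonded to C4 and C5, and C4 has C1 and C7 as its carbon neighbours. C4-C7 drops to a single bond, and C7-C9 rises to a double bond. C9-C6 drops to a single bond, C6-C5 rises to a double bond, and C5-C1 drops to a single bond. In the product the isobutyl group on C7 stands next to the ketone carbon C4. Only the level of the energy changes: the geometries are those of B3LYP-D3(BJ)/def2-SVP; reaction energies are differences between the reactant and the product, each at its lowest located minimum; electronic energies in the gas phase are used throughout. For this step the calculation gives a reaction energy of -28.3 kcal/mol at M06-2X/def2-TZVP and of -30.5 kcal/mol at ωB97M-V/def2-TZVP: a shift of -2.2 kcal/mol. Over 127 counted steps of this class, shifts run from -3.1 kcal/mol to -1.8 kcal/mol in eight cases of ten, with a median of -2.3 kcal/mol; among those counted, this step lies inside that span. Given a further step of the class, the class's rule gives its reaction energy at ωB97M-V/def2-TZVP as the one at M06-2X/def2-TZVP less 2.3 kcal/mol, with a margin of 0.8 kcal/mol, as far as that span reaches from the median; the margin tells how well the one level can stand in for the other in this class, not how accurate either is. On this step: -28.3 kcal/mol less 2.3 kcal/mol gives -30.6 kcal/mol; at ωB97M-V/def2-TZVP the calculation gives -30.5 kcal/mol, a gap of 0.1 kcal/mol, inside the margin.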